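Look at what has to be made and broken in `CO[C:3](=[O:8])[N-:7][N+:9]#[C:5]c1cccc(C#N)c1>>CO[c:3]1[o:8][c:5](-c2cccc(C#N)c2)[n:9][n:7]1`: C5-O8 is the one new bond, and as drawn no bond breaks outright. On the left the molecule is an open chain. C3 carries the methoxy group and the carbonyl oxygen O8, N7 carries the negative charge, N9 the positive one, and C5 holds the aryl ring with its cyano group. Drawn on the left, C3-O8 is a double bond, C5-N9 a triple bond and N7-C3 a single bond. On the right each of them is a bond of the new ring. That ring has five atoms: O8, C3, N7, N9 and C5. The methoxy group and the cyano group stay as they are.

The step drawn here, read from left to right, is a ring closure of an N-acyl nitrile imine to a 1,3,4-oxadiazole. The ring closes through the carbonyl oxygen of the alkoxycarbonyl group on nitrogen, not through that group's alkoxy oxygen.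

The saddle point and the minima on both sides were optimised at B3LYP-D3(BJ)/def2-SVP in the gas phase, and every other level here is a single point on those geometries. How high is the barrier to closing this ring? What do the other levels give on the same geometries, and how far apart do the numbers sit?

For the numbers, unless something else is named, an energy here is an electronic energy at B3LYP-D3(BJ)/def2-SVP in the gas phase, and a barrier is counted from the reactant at its lowest located minimum. At the geometry's own level the calculation has a 9.1 kcal/mol barrier above the reactant at its lowest located minimum, in electronic energy at B3LYP-D3(BJ)/def2-SVP in the gas phase. With the dispersion term taken away, the same geometries give a 10.4 kcal/mol barrier above the reactant at its lowest located minimum, in electronic energy at B3LYP/def2-SVP//B3LYP-D3(BJ)/def2-SVP in the gas phase. Changing the basis set brings an 8.8 kcal/mol barrier above the reactant at its lowest located minimum, in electronic energy at B3LYP-D3(BJ)/def2-TZVP//B3LYP-D3(BJ)/def2-SVP in the gas phase. A change of functional, on the same geometries, brings a 9.0 kcal/mol barrier above the reactant at its lowest located minimum, in electronic energy at ωB97X-D/def2-SVP//B3LYP-D3(BJ)/def2-SVP in the gas phase.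

What about the whole step, from open chain to finished ring? The geometry's own level has a reaction energy of -25.5 kcal/mol between the reactant and the product, each at its lowest located minimum, in electronic energy at B3LYP-D3(BJ)/def2-SVP in the gas phase. With the dispersion term taken away, the same geometries give a reaction energy of -24.7 kcal/mol between the reactant and the product, each at its lowest located minimum, in electronic energy at B3LYP/def2-SVP//B3LYP-D3(BJ)/def2-SVP in the gas phase. The change of basis set brings a reaction energy of -24.6 kcal/mol between the reactant and the product, each at its lowest located minimum, in electronic energy at B3LYP-D3(BJ)/def2-TZVP//B3LYP-D3(BJ)/def2-SVP in the gas phase. The change of functional brings a reaction energy of -32.1 kcal/mol between the reactant and the product, each at its lowest located minimum, in electronic energy at ωB97X-D/def2-SVP//B3LYP-D3(BJ)/def2-SVP in the gas phase.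

Now back to the barrier, one change at a time, and the dispersion term comes up for a start. At B3LYP-D3(BJ)/def2-SVP, in electronic energy, the D3(BJ) dispersion term lowers the barrier, counted from the reactant at its lowest located minimum, by 1.3 kcal/mol. The next change to look at is the basis set. Going from B3LYP-D3(BJ)/def2-SVP to B3LYP-D3(BJ)/def2-TZVP//B3LYP-D3(BJ)/def2-SVP, in electronic energy in the gas phase, moves the barrier, counted from the reactant at its lowest located minimum, by 0.3 kcal/mol, which counts as about the same. That leaves the change of functional. Going from B3LYP-D3(BJ)/def2-SVP to ωB97X-D/def2-SVP//B3LYP-D3(BJ)/def2-SVP, in electronic energy in the gas phase, moves the barrier, counted from the reactant at its lowest located minimum, by 0.1 kcal/mol, which counts as about the same. Outside that comparison, ωB97M-V/def2-TZVP, which benchmarks usually find more accurate, gives this step a reaction energy of -35.6 kcal/mol on the same geometries. ωB97M-V/def2-TZVP also gives this step a barrier of 6.3 kcal/mol, though there it is not clearly the better level.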